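The bonds that have to be made and broken carry their atom labels in the drawn reaction, `COC[C@@H:3](C)[c:5]1[n:4][o:1][c:6](=O)[o:8]1>>COC[C@@H:3](C)[N:4]=[C:5]=[O:8].O=[C:6]=[O:1]`. The step drawn here, read from left to right, is a loss of carbon dioxide from a dioxazolone to an isocyanate (the Lossen type). The reactant, `COC[C@@H:3](C)[c:5]1[n:4][o:1][c:6](=O)[o:8]1`, holds a five-membered ring in the sequence C5, N4, O1, C6, O8, with O8 closing the ring to C5. C6 stands between the two ring oxygens, O1 and O8, and carries a third oxygen as an exocyclic carbonyl group. Outside the ring, C5 bears the side chain through C3, a stereocentre that also carries a hydrogen, a methyl group and a methoxymethyl group. In the reactant, N4 has only its ring neighbours, C5 and O1. One bond is new on the product side: C3-N4 forms. Three bonds are gone: C3-C5, N4-O1 and C6-O8 break. C3 passes from C5 to N4. One product, `COC[C@@H:3](C)[N:4]=[C:5]=[O:8]`, is the isocyanate, an open chain running from C3 through N4 and C5 to O8, in which C5-O8 rises to a double bond. The other product, `O=[C:6]=[O:1]`, is carbon dioxide, made up of C6, O1 and the exocyclic carbonyl oxygen, and in it O1-C6 rises to a double bond. Both levels are run on one set of geometries, from B3LYP-D3(BJ)/def2-SVP; electronic energies in the gas phase are used throughout; by reaction energy is meant the difference between the separate, relaxed molecules of the two sides. This step's reaction energy is -41.7 kcal/mol at B3LYP-D3(BJ)/def2-SVP and -45.3 kcal/mol at B3LYP-D3(BJ)/def2-TZVP: the reaction energy shifts by -3.6 kcal/mol. Within the class, over 256 counted steps, the shift has its median at -3.9 kcal/mol; -4.5 kcal/mol to -3.5 kcal/mol holds eight of ten; this step, one of those counted, lies inside that span. With a further step of this class in hand, take 3.9 kcal/mol off the value at B3LYP-D3(BJ)/def2-SVP, and the result estimates its reaction energy at B3LYP-D3(BJ)/def2-TZVP, with a margin of 0.6 kcal/mol, that span's farthest reach from its median; the margin is on the shift between the two levels alone, not on how accurate either level is. For this step the rule yields -41.7 kcal/mol less 3.9 kcal/mol, that is -45.6 kcal/mol; the value computed at B3LYP-D3(BJ)/def2-TZVP is -45.3 kcal/mol, a gap of 0.3 kcal/mol, inside the margin.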